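`C[CH:3]=[N+:8]=[N-:6].C/[CH:1]=[CH:5]\C=O`

Start with the ring of five reacting atoms at the saddle point, C3, N8, N6, C1 and C5, and with the reaction that joins them: `C[CH:3]=[N+:8]=[N-:6].C/[CH:1]=[CH:5]\C=O>>C[C@@H:3]1[N:8]=[N:6][C@H:1](C)[C@@H:5]1C=O`. As drawn, from left to right, this step is a 1,3-dipolar cycloaddition of a diazo compound to an alkene. Read the drawing with me, class. The diazo compound `C[CH:3]=[N+:8]=[N-:6]` brings C3, N8 and N6, and the alkene `C/[CH:1]=[CH:5]\C=O` brings C1 and C5. C3 carries a methyl group, C1 carries another, and C5 carries the carbonyl group.

Which bonds have to form? C3-C5 forms, and N6-C1 closes the ring of the product. What becomes of the drawn double bonds? C3-N8 drops to a single bond, and C5-C1 drops to a single bond. At the saddle point the carbonyl group on C5 is s-trans: its oxygen lies on the side of its bond to C5 away from the double bond C5-C1.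

Now you have the open questions. How high is the barrier at the level of the geometries? And what do other levels give for this saddle point?

Where do the geometries come from? The saddle point and the minima on both sides were optimised at B3LYP-D3(BJ)/def2-SVP, and each other level you meet today is a single point on those geometries. Here the level is B3LYP-D3(BJ)/def2-SVP in the gas phase, energies are told in electronic energy and a barrier is measured from the separated molecules, save where something else is named.

So how high is the pass? The calculation gives a barrier of 8.2 kcal/mol at B3LYP-D3(BJ)/def2-SVP in the gas phase, in electronic energy, above the separated molecules. And the step from one side to the other? For that you have a reaction energy of -30.0 kcal/mol at B3LYP-D3(BJ)/def2-SVP in the gas phase, in electronic energy, between the separate, relaxed molecules of the two sides.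

Take the other levels one at a time, beginning with M06-2X/def2-TZVP. What is the barrier there? You read a barrier of 11.2 kcal/mol at M06-2X/def2-TZVP//B3LYP-D3(BJ)/def2-SVP in the gas phase, in electronic energy, above the separated molecules. How does that stand against the level of the geometries? With B3LYP-D3(BJ)/def2-SVP as the reference, M06-2X/def2-TZVP//B3LYP-D3(BJ)/def2-SVP gives a barrier, counted from the separated molecules, that is 3.0 kcal/mol higher, in electronic energy in the gas phase. For the two sides of the reaction, this single point yields a reaction energy of -35.1 kcal/mol at M06-2X/def2-TZVP//B3LYP-D3(BJ)/def2-SVP in the gas phase, in electronic energy, between the separate, relaxed molecules of the two sides.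

Next comes ωB97X-D/6-311+G(d,p). Same questions, in the same order. Here the saddle point carries a barrier of 10.5 kcal/mol at ωB97X-D/6-311+G(d,p)//B3LYP-D3(BJ)/def2-SVP in the gas phase, in electronic energy, above the separated molecules. And the shift? With B3LYP-D3(BJ)/def2-SVP as the reference, ωB97X-D/6-311+G(d,p)//B3LYP-D3(BJ)/def2-SVP gives a barrier, counted from the separated molecules, that is 2.3 kcal/mol higher, in electronic energy in the gas phase. The two sides of the reaction are separated by a reaction energy of -38.2 kcal/mol at ωB97X-D/6-311+G(d,p)//B3LYP-D3(BJ)/def2-SVP in the gas phase, in electronic energy, between the separate, relaxed molecules of the two sides.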